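Which bonds are made and broken in the step `COC(OC)[CH2:7][CH2:1][S@+:5](C)[CH2-:9]>>C[S:5][CH3:9].COC(OC)[CH:7]=[CH2:1]`, and what does the calculation give for it? H7-C9 forms, H7-C7 breaks and C1-S5 breaks. As drawn, from left to right, this step is an alpha',beta elimination of a free sulfonium ylide over five centres, the ylide carbon taking the beta hydrogen, giving an alkene and a sulfide. The reactant `[CH2-:9][S@@+:5](C)[CH2:1][CH2:7]C(OC)OC` is one neutral molecule with two formal charges: S5 bears the positive charge and C9 the negative one, and these two atoms are directly bonded. S5 carries three carbons, namely C9, a methyl group and C1, and it is drawn with a defined configuration. C9 carries two hydrogens. C1 carries two hydrogens and is bonded to C7. C7 carries H7, one further hydrogen and a carbon that bears two methoxy groups and one hydrogen. The product side has two neutral molecules. One is dimethyl sulfide, `C[S:5][CH3:9]`, in which S5 carries no charge and is bonded to C9 and the methyl group; C9, with the former H7 on it, is now a methyl group as well. The other is the alkene `[CH2:1]=[CH:7]C(OC)OC`. C7-C1 rises to a double bond. C1 is the terminal methylene carbon of this alkene, with two hydrogens, and C7 holds one hydrogen beside the carbon with the two methoxy groups.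

One set of geometries, optimised at B3LYP-D3(BJ)/def2-SVP, serves both levels; each reaction energy is taken between the separate, relaxed molecules of the two sides; the energies are electronic, in the gas phase. The reaction energy of this step is -27.3 kcal/mol at B3LYP-D3(BJ)/def2-SVP, -25.5 kcal/mol at B3LYP-D3(BJ)/def2-TZVP: the reaction energy shifts by +1.8 kcal/mol. In this class, with 50 steps counted, the median shift is +2.0 kcal/mol and eight of ten fall between +0.7 kcal/mol and +2.6 kcal/mol; among those counted, this step lies inside that span. For a further step in this class, add 2.0 kcal/mol to its reaction energy at B3LYP-D3(BJ)/def2-SVP to estimate the one at B3LYP-D3(BJ)/def2-TZVP, allowing 1.3 kcal/mol (how far the span above reaches from its median); the margin is on the shift between the two levels alone, not on how accurate either level is. Worked on this step, -27.3 kcal/mol plus 2.0 kcal/mol makes -25.3 kcal/mol; at B3LYP-D3(BJ)/def2-TZVP the calculation gives -25.5 kcal/mol; 0.2 kcal/mol apart, inside the margin.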